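`[H]/[N:8]=[CH:6]/[C:4](N)=[CH:2]\C`

Four atoms carry every change in this step: C2, C4, C6 and N8. In the reactant `[H]/[N:8]=[CH:6]/[C:4](N)=[CH:2]\C` they stand in an open chain, C2 joined to C4, C4 to C6, C6 to N8, with a methyl group on C2, an amino group on C4 and one hydrogen on N8. At the saddle point these four reacting atoms form a ring.

What closes that ring? The two chain ends, C2 and N8, are unbonded in the reactant and bonded in the product `C[C@H:2]1[NH:8][CH:6]=[C:4]1N`, so C2-N8 forms. Along the chain the drawn bonds change places. C4-C2 drops to a single bond. C4-C6 rises to a double bond. C6-N8 drops to a single bond. No atom leaves and none is added, so reactant and product are isomers.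

On which geometries do the energies stand? The saddle point and the minima on both sides of it were optimised at B3LYP-D3(BJ)/def2-SVP in the gas phase, and the two other levels are single points on those structures. As for the convention, barriers are counted from the minimum at the reactant end of the path; unless something else is named they are given in electronic energy, in the gas phase, at B3LYP-D3(BJ)/def2-SVP.

How high is the climb at the geometry's own level, and where does the path end? The calculation gives a barrier in electronic energy above the minimum at the reactant end of the path at B3LYP-D3(BJ)/def2-SVP in the gas phase that comes to 51.4 kcal/mol. For the ring-closed product it gives a reaction energy of 18.8 kcal/mol in electronic energy between the minima at the two ends of the path at B3LYP-D3(BJ)/def2-SVP in the gas phase.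

How much does the number move at the second level? There the calculation gives a barrier in electronic energy above the minimum at the reactant end of the path at M06-2X/def2-TZVP//B3LYP-D3(BJ)/def2-SVP in the gas phase that comes to 53.2 kcal/mol. Set against the starting value, going from B3LYP-D3(BJ)/def2-SVP to M06-2X/def2-TZVP//B3LYP-D3(BJ)/def2-SVP, in electronic energy in the gas phase, raises the barrier, counted from the minimum at the reactant end of the path, by 1.8 kcal/mol. For the two ends of the path this level gives a reaction energy of 16.2 kcal/mol in electronic energy between the minima at the two ends of the path at M06-2X/def2-TZVP//B3LYP-D3(BJ)/def2-SVP in the gas phase.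

And at the third level? The calculation gives a barrier in electronic energy above the minimum at the reactant end of the path at ωB97M-V/def2-TZVP//B3LYP-D3(BJ)/def2-SVP in the gas phase that comes to 51.8 kcal/mol, along with a reaction energy of 16.0 kcal/mol in electronic energy between the minima at the two ends of the path at ωB97M-V/def2-TZVP//B3LYP-D3(BJ)/def2-SVP in the gas phase. Set against the geometry's own level, going from B3LYP-D3(BJ)/def2-SVP to ωB97M-V/def2-TZVP//B3LYP-D3(BJ)/def2-SVP, in electronic energy in the gas phase, moves the barrier, counted from the minimum at the reactant end of the path, by 0.3 kcal/mol, which counts as about the same.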